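The (methoxycarbonyl)methyl member: `COC(=O)C[C:5]1=[C:7](c2ccccc2)[O:4][C:8](=[O:1])[C:2]1=[O:10]>>COC(=O)C[C:5]([C:7](c1ccccc1)=[O:4])=[C:2]=[O:10].[C-:8]#[O+:1]`. The cyclobutyl member: `c1ccc([C:7]2=[C:5](C3CCC3)[C:2](=[O:10])[C:8](=[O:1])[O:4]2)cc1>>[O+:1]#[C-:8].c1ccc([C:7](=[O:4])[C:5](C2CCC2)=[C:2]=[O:10])cc1`.

Each of the two reactions drawn here, read from left to right, is a loss of carbon monoxide from a furan-2,3-dione to an alpha-oxoketene.

One thing differs between the two drawings: the group on C5, a (methoxycarbonyl)methyl group in one member and a cyclobutyl group in the other. Each reactant is built on a five-membered ring with one oxygen in it. Going round the ring: C5 is double-bonded to C7; C7 carries a phenyl group and is bonded to the ring oxygen O4; O4 is bonded to C8; C8 carries the carbonyl oxygen O1 and is bonded to C2; C2 carries the carbonyl oxygen O10 and is bonded back to C5.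

Two bonds break, O4-C8 and C8-C2, the same two in both members, and no bond forms. C8 and O1 end as carbon monoxide. In the open chain, O4-C7 rises to a double bond, C5-C7 drops to a single bond and C2-C5 rises to a double bond.

The varied group sits on C5. Neither breaking bond touches C5, but it stands next to C2, an atom that loses a bond. In the (methoxycarbonyl)methyl member a methylene links C5 to the ester group. In the cyclobutyl member C5 is bonded directly to a ring carbon of the substituent. That substituent is a four-membered ring of carbons.

Each reaction gives two products: carbon monoxide, identical in both, and an alpha-oxoketene with the varied group on C5, between the ketene carbon C2 and the ketone carbon C7.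

Which barrier is the lower is said only for gaps over 1.0 kcal/mol; the energies in both media rest on the geometries optimised in the gas phase; a barrier means, for both members, the height above the reactant at its lowest located minimum; the kind of energy and the level stay the same throughout: electronic energy, at B3LYP-D3(BJ)/def2-SVP.

The (methoxycarbonyl)methyl member's barrier stands at 35.4 kcal/mol and the cyclobutyl member's at 34.2 kcal/mol in the gas phase; the gap is 1.2 kcal/mol, and the lower barrier is the cyclobutyl member's.

The barriers in a conductor-like polarizable continuum model of acetonitrile are 37.2 kcal/mol for the (methoxycarbonyl)methyl member and 37.1 kcal/mol for the cyclobutyl member, a gap of 0.1 kcal/mol: too close to call.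

With the change of medium the (methoxycarbonyl)methyl member's barrier moves by +1.8 kcal/mol and the cyclobutyl member's by +2.9 kcal/mol; taken as the cyclobutyl member's barrier less the (methoxycarbonyl)methyl member's, the gap is -1.2 kcal/mol in the gas phase and -0.1 kcal/mol in the conductor-like model of acetonitrile, a move of 1.1 kcal/mol.

Over 345 counted pairs, made of 238 reactions of this class, a barrier's move has a median size of 3.0 kcal/mol, a gap's move one of 0.4 kcal/mol, and eight of ten gaps move by no more than 0.9 kcal/mol; the order that is called in the gas phase, in 196 pairs, stands in the conductor-like model of acetonitrile in 183, is turned round in none and is too close to call in 13; this pair is one of those counted.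

Should a further pair of this class come up, the gap in the conductor-like model of acetonitrile is usually found within 0.9 kcal/mol of the gap in the gas phase; a single barrier is another matter: its median move, 3.0 kcal/mol, is at least twice the gap's, 0.4 kcal/mol; none of these numbers says how accurate the continuum model is.

Here the gap moves by 1.1 kcal/mol and so lies beyond the 0.9 kcal/mol that eight of ten keep; and the order that is called in the gas phase cannot be called in the conductor-like model of acetonitrile.

How often such an estimate holds was counted on some computed cases of the class; for further cases it may hold less often.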